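What could the forecaster see, and what could it not? Before it lay the drawn structures, the bonds that change, the level and the medium; hidden from it lay every number of the calculation. The drawing is this: `c1cc[n:6]cc1.C[C@H:4](c1ccccc1)[Br:5]>>C[C@@H:4](c1ccccc1)[n+:6]1ccccc1.[Br-:5]`. The step drawn here, read from left to right, is a Menshutkin-type alkylation of an azine at nitrogen by an alkyl halide. Partner A is `c1cc[n:6]cc1`, which bears N6, and partner B is `C[C@@H:4]([Br:5])c1ccccc1`, which bears C4 and Br5. Read off the drawing, C4 carries a methyl group, a phenyl group, a hydrogen and Br5, and N6 is the nitrogen of a six-membered ring. N6-C4 forms and C4-Br5 breaks.

Three things have to be known: how high the barrier stands, how long the two bonds are at the saddle point, and what that saddle point looks like. Structures alone settle none of them, so all that can be offered at this stage is reasoning. The forecaster reasoned that the phenyl group on C4 should stabilise positive charge there and let C4-Br5 stretch considerably. The methyl group should keep the incoming nitrogen somewhat farther out. The forecaster judged partner A a neutral nucleophile of moderate strength. It argued that a polar medium should stabilise the charge separation at the saddle point, and that this should set the height of the barrier above the complex. The forecaster expected C4-Br5 to be stretched well past its normal length and N6-C4 to be still long against its final length. It concluded that two such bonds should make the transition state central.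

Now each claim can be tested, beginning with the height. Energies are given in electronic energy at ωB97M-V/def2-TZVP//B3LYP-D3(BJ)/ma-def2-SVP (with p functions on hydrogen) in a conductor-like polarizable continuum model of acetonitrile, unless something else is named, and a barrier is counted from the complex of the two partners; the geometries were optimised in that medium too. On the geometries optimised at B3LYP-D3(BJ)/ma-def2-SVP (with p functions on hydrogen), the saddle point's and those of the minima on both sides, the barrier in electronic energy above the complex of the two partners in a conductor-like polarizable continuum model of acetonitrile comes to 10.3 kcal/mol at B3LYP-D3(BJ)/ma-def2-SVP (with p functions on hydrogen), 11.2 kcal/mol at B3LYP-D3(BJ)/def2-TZVP, 17.3 kcal/mol at M06-2X/def2-TZVP, 15.3 kcal/mol at PBE0-D3(BJ)/def2-TZVP and 17.1 kcal/mol at ωB97M-V/def2-TZVP. The blind forecast of 22.0 kcal/mol for the barrier in electronic energy above the complex of the two partners at ωB97M-V/def2-TZVP//B3LYP-D3(BJ)/ma-def2-SVP (with p functions on hydrogen) in a conductor-like polarizable continuum model of acetonitrile came out 4.9 kcal/mol too high.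

What lies at the far end of the step? The path ends with a reaction energy in electronic energy between the minima at the two ends of the path at ωB97M-V/def2-TZVP//B3LYP-D3(BJ)/ma-def2-SVP (with p functions on hydrogen) in a conductor-like polarizable continuum model of acetonitrile that comes to -19.2 kcal/mol.

And what do the frontier orbitals of the partners look like? The calculation places the HOMO of partner A at -7.4 eV at B3LYP-D3(BJ)/ma-def2-SVP (with p functions on hydrogen) and the LUMO of partner B at -1.5 eV at B3LYP-D3(BJ)/ma-def2-SVP (with p functions on hydrogen). The gap from the HOMO of partner A to the LUMO of partner B at B3LYP-D3(BJ)/ma-def2-SVP (with p functions on hydrogen), 5.9 eV, and the gap from the HOMO of partner B to the LUMO of partner A at B3LYP-D3(BJ)/ma-def2-SVP (with p functions on hydrogen), 5.8 eV, are about the same.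

Next comes the geometry, and the first thing to ask is the line of approach. The optimised saddle point has an angle N6-C4-Br5 of 156° at the transition state.

Then the forming bond. The product end has N6-C4 measuring 1.51 Å at the product end of the path, and the saddle point has N6-C4 measuring 2.48 Å at the transition state. The forecast of 2.15 Å for N6-C4 came out 0.33 Å too short.

The breaking bond needs the same two ends of comparison. The path starts from C4-Br5 measuring 2.05 Å at the reactant end of the path, and the saddle point has C4-Br5 measuring 2.69 Å at the transition state. The forecast of 2.50 Å for C4-Br5 came out 0.19 Å too short.

Distances are one measure; bond orders and charges are another. By bond order is meant the Wiberg bond order in the IAO basis, by charge the IAO charge, at B3LYP-D3(BJ)/ma-def2-SVP (with p functions on hydrogen). What connects these atoms at the saddle point? The computed structure has an N6-C4 bond order of 0.15 at the transition state and a C4-Br5 bond order of 0.33. How far does that place each bond on its own scale? N6-C4 stands at 17% of its change in bond order, and C4-Br5 stands at 63% of its change in bond order. On average the two forming and breaking bonds stand at 40% of their change in bond order.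

The charges deserve the same scrutiny, each atom beside its own starting value. The bromine goes from Br5 with a charge of -0.19 e at the reactant end of the path to Br5 with a charge of -0.71 e at the transition state. The nitrogen goes from N6 with a charge of -0.33 e at the reactant end of the path to N6 with a charge of -0.25 e at the transition state. Counted over whole molecules, partner A has given up 0.14 e of charge at the transition state, and partner B has taken up 0.14 e of charge at the transition state.

One question remains: how do the bond changes run along the path? Along the path the bonds change in one stage. As for their sequence, along the path C4-Br5 changes before N6-C4. At the transition state, C4-Br5 is further along than N6-C4.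

What, then, is the look of the saddle point as a whole? The blind forecast that the transition state would be central holds: this is a central transition state.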